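A: Two bonds have to break in `N#Cc1cccc(-c2ccc(-[c:1]3[n:3][s:7][c:9](=O)[o:4]3)o2)c1>>N#Cc1cccc(-c2ccc([C:1]#[N+:3][S-:7])o2)c1.O=[C:9]=[O:4]`: C1-O4 and S7-C9. The drawing has no bond that forms.

B: What does that leave on each side?

A: The five-membered ring holds C1, N3, S7, C9 and O4. C1 is bonded to a furan ring, whose other end carries a phenyl ring with a cyano group, and neither of these two rings changes in the drawing. With C1-O4 and S7-C9 broken, C9 leaves with O4 and its carbonyl oxygen. C1, N3 and S7 stay on the furan ring as an open chain.

B: And how is that chain drawn?

A: C1-N3 is drawn as a triple bond, N3 carries a positive formal charge and S7 a negative one. On the other side, C9-O4 is drawn as a double bond.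

A: The step drawn here, read from left to right, is a loss of carbon dioxide from a 1,3,4-oxathiazol-2-one to a nitrile sulfide.

B: At which level was the geometry found?

A: The saddle point and the minima on both sides were optimised at B3LYP-D3(BJ)/def2-SVP. Each other level is a single point on those geometries.

B: Then three things are open. What does the dispersion term do to the barrier, what does each other level do to it, and how high is it at each level?

A: Start with the convention. Barriers are counted from the reactant at its lowest located minimum; unless something else is named they are given in electronic energy, in the gas phase, at B3LYP-D3(BJ)/def2-SVP.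

B: Take the dispersion term.

A: At B3LYP-D3(BJ)/def2-SVP, in electronic energy, the D3(BJ) dispersion term moves the barrier, counted from the reactant at its lowest located minimum, by 0.2 kcal/mol, which counts as about the same.

B: And the next level, with its own functional and basis set?

A: Going from B3LYP-D3(BJ)/def2-SVP to M06-2X/6-311+G(d,p)//B3LYP-D3(BJ)/def2-SVP, in electronic energy in the gas phase, raises the barrier, counted from the reactant at its lowest located minimum, by 5.0 kcal/mol.

B: Two levels remain. What do they do?

A: Next, going from B3LYP-D3(BJ)/def2-SVP to ωB97M-V/def2-TZVP//B3LYP-D3(BJ)/def2-SVP, in electronic energy in the gas phase, raises the barrier, counted from the reactant at its lowest located minimum, by 8.5 kcal/mol. For the last of them, going from B3LYP-D3(BJ)/def2-SVP to ωB97X-D/def2-TZVP//B3LYP-D3(BJ)/def2-SVP, in electronic energy in the gas phase, raises the barrier, counted from the reactant at its lowest located minimum, by 7.9 kcal/mol.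

B: Those are shifts. How high is the barrier itself at each level?

A: On the geometries optimised at B3LYP-D3(BJ)/def2-SVP, the saddle point's and those of the minima on both sides, the barrier in electronic energy above the reactant at its lowest located minimum in the gas phase comes to 35.6 kcal/mol at B3LYP-D3(BJ)/def2-SVP, 35.8 kcal/mol at B3LYP/def2-SVP, 40.6 kcal/mol at M06-2X/6-311+G(d,p), 44.1 kcal/mol at ωB97M-V/def2-TZVP and 43.5 kcal/mol at ωB97X-D/def2-TZVP.

B: Now the other end of the path. What separates the ring compound from the two products?

A: The calculation arrives at a reaction energy in electronic energy between the separate, relaxed molecules of the two sides at B3LYP-D3(BJ)/def2-SVP in the gas phase that comes to 13.3 kcal/mol.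

B: And the remaining levels, in the same sequence?

A: Next comes a reaction energy in electronic energy between the separate, relaxed molecules of the two sides at B3LYP/def2-SVP//B3LYP-D3(BJ)/def2-SVP in the gas phase that comes to 8.8 kcal/mol. Then there is a reaction energy in electronic energy between the separate, relaxed molecules of the two sides at M06-2X/6-311+G(d,p)//B3LYP-D3(BJ)/def2-SVP in the gas phase that comes to 15.6 kcal/mol. After that comes a reaction energy in electronic energy between the separate, relaxed molecules of the two sides at ωB97M-V/def2-TZVP//B3LYP-D3(BJ)/def2-SVP in the gas phase that comes to 22.2 kcal/mol. Last stands a reaction energy in electronic energy between the separate, relaxed molecules of the two sides at ωB97X-D/def2-TZVP//B3LYP-D3(BJ)/def2-SVP in the gas phase that comes to 17.2 kcal/mol.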